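The isopropyl member: `C[CH2:3][OH:6].CC(C)[N:7]=[CH2:4]>>C[CH:3]=[O:6].CC(C)[NH:7][CH3:4]`

The 2-fluorophenyl member: `C[CH2:3][OH:6].Fc1ccccc1[N:7]=[CH2:4]>>C[CH:3]=[O:6].Fc1ccccc1[NH:7][CH3:4]`

Read from left to right, both reactions drawn here are of one class: each is an uncatalysed transfer of two hydrogens from an alcohol to an imine.

Same in both: the alcohol is ethanol, with H3 on C3 and H6 on O6, and the partner is an imine whose unsubstituted methylene carbon C4 is double-bonded to N7. Same bond changes in both, too. H3-C3 and O6-H6 break; H3-C4 and H6-N7 form. H3 passes from carbon to carbon, H6 from oxygen to nitrogen. C3-O6 rises to a double bond, and C4-N7 drops to a single bond.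

The one change is the group on N7. In the isopropyl member, N7 carries an isopropyl group, bonded through its central carbon. In the 2-fluorophenyl member, N7 is bonded directly to a benzene ring, and the fluorine stands on the ring carbon next to the point of attachment, three bonds from N7. So in both members the varied group sits right on a reacting atom, one that gets a new bond to hydrogen.

Products: ethanol becomes acetaldehyde in both. The imine becomes a secondary amine, with the former H6 on N7 and C4 now a methyl group carrying the former H3. That amine has methyl and isopropyl on N7 in the isopropyl member, methyl and 2-fluorophenyl on N7 in the 2-fluorophenyl member.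

No lower barrier is named where the two lie within 1.0 kcal/mol; electronic energy and the gas phase apply to every barrier here; one set of geometries, from B3LYP-D3(BJ)/def2-SVP, serves both levels; the zero of both barriers is the separated molecules.

For the isopropyl member the barrier at B3LYP-D3(BJ)/def2-SVP is 17.3 kcal/mol, for the 2-fluorophenyl member it is 15.6 kcal/mol: the two lie 1.7 kcal/mol apart, and the 2-fluorophenyl member has the lower barrier.

The isopropyl member's barrier stands at 23.3 kcal/mol and the 2-fluorophenyl member's at 21.4 kcal/mol at B3LYP-D3(BJ)/def2-TZVP; the 2-fluorophenyl member's is the lower by 1.9 kcal/mol.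

Between B3LYP-D3(BJ)/def2-SVP and B3LYP-D3(BJ)/def2-TZVP the two barriers move by +6.0 kcal/mol (the isopropyl member) and +5.8 kcal/mol (the 2-fluorophenyl member): the gap (the 2-fluorophenyl member's barrier less the isopropyl member's) goes from -1.7 kcal/mol to -1.9 kcal/mol and so moves by 0.2 kcal/mol.

Across 192 counted pairs of 189 reactions in this class, the median size of a barrier's move is 5.8 kcal/mol, that of a gap's move 0.3 kcal/mol; 0.8 kcal/mol or less is the move of eight gaps in ten; of the 103 pairs whose gap is called at B3LYP-D3(BJ)/def2-SVP, the order at B3LYP-D3(BJ)/def2-TZVP is the same in 87, the reverse in none and too close to call in 16; this pair is among those counted.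

When a further pair of the class is taken up, the gap at B3LYP-D3(BJ)/def2-TZVP is usually found within 0.8 kcal/mol of the gap at B3LYP-D3(BJ)/def2-SVP; the barriers themselves move at least twice as far: 5.8 kcal/mol in the median against 0.3 kcal/mol; what is counted is what the change of level does to a pair's gap, not the error of either level.

Here the gap moves by 0.2 kcal/mol, which is within the allowance of 0.8 kcal/mol; the 2-fluorophenyl member has the lower barrier at B3LYP-D3(BJ)/def2-SVP and at B3LYP-D3(BJ)/def2-TZVP alike: the order holds.

How often such an estimate holds was counted on some computed cases of the class; for further cases it may hold less often.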